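`C=[CH:5][C:9](C)([CH:3]=[O:4])[NH:6]C`

Which bonds have to be made and broken among C3, C5, C9, N6, O4 and H6 in `C=[CH:5][C:9](C)([CH:3]=[O:4])[NH:6]C>>C=[CH:5][CH:3]([OH:4])/[C:9](C)=[N:6]/C`? In this step, as in every member of its class, a carbon-carbon bond forms, a hydrogen-oxygen bond forms, a carbon-carbon bond breaks, a hydrogen-nitrogen bond breaks, a carbon-nitrogen single bond becomes a double bond and a carbon-oxygen double bond becomes a single bond; the members are steps that start from one molecule, all from a public data set and recomputed here. Membership goes by the changing bonds and by which of them share an atom, not by what else the molecule bears; the largest member has 10 non-hydrogen atoms.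

What stands at these atoms in the reactant? The molecule carries an aldehyde group and a secondary amine on one carbon, C9. That carbon has four neighbours: a methyl group, N6, the aldehyde carbon C3, and C5 of a vinyl group. C3 bears one hydrogen and a double bond to O4. N6 bears a methyl group and H6. C5 bears one hydrogen and a double bond to a terminal methylene.

Which atoms do the changes link? C9-C5 breaks and C3-C5 forms. N6-H6 breaks and O4-H6 forms. C9-N6 rises to a double bond, and C3-O4 drops to a single bond. At the saddle point, C9, C5, C3, O4, H6 and N6 form a ring of six atoms.

What is new in the product? It is an imine and a secondary alcohol. C9 is the imine carbon, double-bonded to N6, and C3 bears the hydroxyl group and the vinyl group.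

Both barriers count from the minimum at the reactant end of the path, at B3LYP-D3(BJ)/def2-SVP in the gas phase, with geometries and harmonic frequencies of that level; in this class one molecule passes through the saddle point. Vibrations keep half a quantum each even at absolute zero: the zero-point energy; its change on the way to the saddle point goes into the barrier. This step's barrier is 33.6 kcal/mol in electronic energy and 32.3 kcal/mol with zero-point energy: a correction of -1.3 kcal/mol. 53 steps counted for the class: a median correction of -3.3 kcal/mol, four in five between -4.6 kcal/mol and -1.9 kcal/mol; this step's correction lies over that range. The rule to carry over: electronic barrier less 3.3 kcal/mol gives the barrier with zero-point energy, within 1.4 kcal/mol for at least four in five counted steps. Checked on this step itself: 30.3 kcal/mol from the rule, 32.3 kcal/mol from the calculation, a distance of 2.0 kcal/mol, outside the margin.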